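Start at the reactant end of the path, where no bond has begun to change, and take the molecule as drawn: `CC(=O)C[CH2:2][N+:8]#[C-:9]`. What do you see? Read it from the left. A methyl group sits on a carbonyl carbon, and that makes the left part a ketone. From the carbonyl carbon runs a chain of two methylene groups, and the second of these, labelled C2, carries the nitrogen N8. On N8 sits the carbon C9, and C9 carries nothing further: it is the end of the molecule. Now look at the formal charges. N8 bears a plus, C9 bears a minus, and a triple bond joins the two. Go now to the other end of the path: `CC(=O)C[CH2:2][C:9]#[N:8]`. The step drawn here, read from left to right, is a rearrangement of an isocyanide to a nitrile.

Which bonds have to change? Compare the two drawings atom by atom. In the reactant, C2 is bonded to N8. In the product, C2 is bonded to C9. One bond forms and one breaks: C2-C9 forms, and C2-N8 breaks. What becomes of the pair of atoms at the end of the chain? They stay joined to each other, by a triple bond on both sides of the arrow, and the formal charges are gone in the product. In the reactant, N8 has C2 and C9 as its neighbours. In the product, C9 has C2 and N8 as its neighbours, and N8 is the terminal atom of a cyano group.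

And what does the reacting carbon carry? On C2 you find two hydrogens and the neighbouring methylene group, in both structures. One methylene group stands between C2 and the carbonyl carbon. The ketone, its methyl group and that methylene group carry no label in the reaction, and they are drawn alike on both sides. Nothing else is attached to N8 or C9 in either structure. Count the atoms too: none enters and none leaves.

A bond's progress is the share made of its change in Wiberg bond order from end to end of the path; the energies, electronic, in the gas phase, at B3LYP-D3(BJ)/def2-SVP, count from the minimum at the reactant end of the path. The barrier comes to 43.7 kcal/mol, the reaction energy to -20.3 kcal/mol. At the saddle point C2-C9 measures 1.80 Å (bond order 0.55) and C2-N8 measures 1.85 Å (bond order 0.45). There the two forming and breaking bonds have come 53% of their way on the mean; in its class, 195 steps computed alike, the median is 61% and eight of ten lie between 53% and 62%: this step lies at the lower edge of that span, within a point of its end. Its class beside two others computed alike, in the order of their median reaction energies; each gives that median and the median of how far the bonds have come at the saddle points: a 1,3-dipolar cycloaddition of a nitrile oxide to an alkyne, 118 steps: -76.2 kcal/mol, 18%; this step's class, 195 steps: -19.3 kcal/mol, 61%; a [2+2] cycloreversion of a beta-lactone to a ketene and a carbonyl compound, 143 steps: +25.4 kcal/mol, 62%. In this step's class the bonds have come within 8 points of the class's median in eight of ten or more of the steps: so much to allow for on a next step of the class.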